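`CCN1CCN(C(=O)c2ccc(-n3n[cH:8][c:4](-[c:5]4[c:7]([CH3:3])cc(C#N)c[cH:9]4)[c:6]3[OH:1])nc2)CC1`

The rings of this molecule form a chain: a piperazine with an ethyl group on one nitrogen bears on its other nitrogen a carbonyl group, the carbonyl carbon is bonded to a pyridine, a pyridine carbon is bonded to the pyrazole nitrogen beside C6, and C4 of the pyrazole is bonded to C5 of a benzene ring with a cyano group opposite C5: `CCN1CCN(C(=O)c2ccc(-n3n[cH:8][c:4](-[c:5]4[c:7]([CH3:3])cc(C#N)c[cH:9]4)[c:6]3[OH:1])nc2)CC1`. Both energies and geometries are those of a neural network potential named OrbMol v2. The bond C5-C4 is the axis of the motion, with the pyrazole on one side and the benzene ring on the other, while the piperazine, the carbonyl group and the pyridine stay at the far end of the chain. The step is a rotation about the bond linking two aromatic rings, through the plane. Of the four atoms beside the axis, C6 bears a hydroxy group, C8 bears a hydrogen, C7 bears a methyl group and C9 bears a hydrogen. Going through the plane brings C7 past C8 and C9 past C6. Every bond stays in place along the path, and start and end share one drawing. The drawing leaves three questions open. How far do the rings stand from the common plane at the start? Which atoms meet at the saddle point, and how far apart are they? What energy does the passage take? The twist of one ring against the other reads 0° at the saddle point, against about 40° at the start and about 40° at the end. At the saddle point the dihedral angle C7-C5-C4-C6 comes to 180°. Where C7 passes C8, H3···H8 closes to 2.12 Å in the transition state. On the edge where C9 faces C6, the closest contact at the transition state is H9···O1 at 2.12 Å. At the start the angle C5-C4-C8 is 130°, at the saddle point 131°, at the end 130°. The potential approximates ωB97M-V in def2-TZVPD. C5-C4 keeps the value 1.47 Å from start to end. Barriers count from the starting minimum, as gas-phase electronic energy, unless noted. The passage takes a climb of 1.9 kcal/mol in electronic energy to the saddle point and a free energy barrier of 3.3 kcal/mol at 298 K (low modes treated after Grimme). The path was traced from one starting conformer. The end minus the start comes to 0.0 kcal/mol in electronic energy, and the two count as level, and the free energy of the step at 298 K comes to 0.0 kcal/mol. Only this passage was computed, not the one that brings C7 past C6.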